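We have two bonds to make in `CO[c:2]1o[cH:5][cH:1][cH:9]1.c1coc(C[CH:3]=[O:6])n1>>CO[C@@:2]12O[C@@H:5]([CH:1]=[CH:9]1)[C@H:3](Cc1ncco1)[O:6]2`: C5-C3 and C2-O6. We break none outright, yet the drawing asks for further changes: C3-O6 drops to a single bond, C5-C1 and C9-C2 each drop to a single bond, and C1-C9 rises to a double bond. As drawn, from left to right, this step is a hetero-Diels-Alder reaction of a diene with a heterodienophile. Let us read the partners on the board. C2 carries the methoxy group and is bonded to the ring oxygen, and C5 is bonded to that same oxygen. C3 is the aldehyde carbon, joined through a methylene group to a five-membered ring holding nitrogen and oxygen. In the product C2 carries three oxygens, and the ring oxygen still joins C2 to C5.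

At the saddle point the reacting atoms form a ring of six atoms, and the shape is exo. We find that saddle point and the minima on both sides at B3LYP-D3(BJ)/def2-SVP; each other level is a single point on those geometries. What does going to another level do to this barrier, and by how much? How high does the barrier stand at each level? And what of the reaction energy? For our count, here the level is B3LYP-D3(BJ)/def2-SVP in the gas phase, energies are told in electronic energy and a barrier is measured from the separated molecules, save where something else is named.

We take the shifts before the barriers themselves, one functional after another, and one basis set after another within each. On the first line of the board, with B3LYP-D3(BJ)/def2-SVP as the reference, PBE0-D3(BJ)/def2-SVP//B3LYP-D3(BJ)/def2-SVP gives a barrier, counted from the separated molecules, that is 2.9 kcal/mol lower, in electronic energy in the gas phase. On the second line, with B3LYP-D3(BJ)/def2-SVP as the reference, PBE0-D3(BJ)/def2-TZVP//B3LYP-D3(BJ)/def2-SVP moves the barrier, counted from the separated molecules, by no more than 0.8 kcal/mol, in electronic energy in the gas phase: the two values count as about the same. We change functional for the third line, where with B3LYP-D3(BJ)/def2-SVP as the reference, ωB97X-D/6-311+G(d,p)//B3LYP-D3(BJ)/def2-SVP gives a barrier, counted from the separated molecules, that is 3.5 kcal/mol higher, in electronic energy in the gas phase. On the fourth line, with B3LYP-D3(BJ)/def2-SVP as the reference, ωB97X-D/def2-SVP//B3LYP-D3(BJ)/def2-SVP gives a barrier, counted from the separated molecules, that is 2.0 kcal/mol higher, in electronic energy in the gas phase.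

With the four shifts written down, we put up the barriers themselves, in the same order of levels. On the geometries optimised at B3LYP-D3(BJ)/def2-SVP, the saddle point's and those of the minima on both sides, the barrier in electronic energy above the separated molecules in the gas phase comes to 9.2 kcal/mol at B3LYP-D3(BJ)/def2-SVP, 6.3 kcal/mol at PBE0-D3(BJ)/def2-SVP, 10.0 kcal/mol at PBE0-D3(BJ)/def2-TZVP, 12.7 kcal/mol at ωB97X-D/6-311+G(d,p) and 11.2 kcal/mol at ωB97X-D/def2-SVP.

Now we look at the two ends of the path, the product against the reactants. The calculation gives a reaction energy of -5.3 kcal/mol between the separate, relaxed molecules of the two sides, in electronic energy at B3LYP-D3(BJ)/def2-SVP in the gas phase. Beside that entry we write a reaction energy of -12.5 kcal/mol between the separate, relaxed molecules of the two sides, in electronic energy at PBE0-D3(BJ)/def2-SVP//B3LYP-D3(BJ)/def2-SVP in the gas phase. The next line of the column carries a reaction energy of -7.8 kcal/mol between the separate, relaxed molecules of the two sides, in electronic energy at PBE0-D3(BJ)/def2-TZVP//B3LYP-D3(BJ)/def2-SVP in the gas phase. The remaining two entries are a reaction energy of -6.0 kcal/mol between the separate, relaxed molecules of the two sides, in electronic energy at ωB97X-D/6-311+G(d,p)//B3LYP-D3(BJ)/def2-SVP in the gas phase and a reaction energy of -9.2 kcal/mol between the separate, relaxed molecules of the two sides, in electronic energy at ωB97X-D/def2-SVP//B3LYP-D3(BJ)/def2-SVP in the gas phase.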